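Good morning, everyone. Let us begin at the reactant end of the path, with the structures in front of you: `C[C+]([CH:1]=[CH2:7])/[CH:8]=[CH:9]/C(F)(F)F>>CC1=[CH:8][C@H:9](C(F)(F)F)[CH2:7][CH+:1]1`. The step drawn here, read from left to right, is a 4 pi electrocyclic ring closure of a pentadienyl cation.

Read the left-hand side with me, atom by atom. The positive charge is drawn on the carbon that carries the methyl group. That carbon holds two arms. One arm is C1, double-bonded to the methylene end C7. The other arm is C8, double-bonded to C9, and C9 carries the trifluoromethyl group. Follow the chain from one end to the other and you pass five carbons: C7, C1, the methyl-bearing carbon, C8 and C9.

Now, what does the right-hand side ask of you? Compare the two drawings and find the one new connection. C7 and C9 are the two ends of that chain, and C7-C9 forms. The drawn product holds a five-membered ring. What happens to the two double bonds of the left-hand side? C7-C1 drops to a single bond. C8-C9 drops to a single bond as well. On the right, the methyl-bearing carbon has a double bond to C8, and the positive charge stands on C1. So the drawing tells you which atoms are involved, and you can get that far with a pencil. The drawing leaves open where the saddle point lies, how high it stands and how far the bond change has come there.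

Two conventions, and then we walk the path. The level is B3LYP-D3(BJ)/def2-SVP in the gas phase and the energies are given in electronic energy, unless something else is named; a barrier is counted from the minimum at the reactant end of the path. Also, bond orders are Wiberg bond orders in the IAO basis.

Take C7 and C9, the pair to watch: 24% into the stretch of the path in which the bonds change, the electronic energy at B3LYP-D3(BJ)/def2-SVP in the gas phase stands at 6.5 kcal/mol above the minimum at the reactant end of the path; C7-C9 is 2.50 Å long (bond order 0.18). The path has a single stage.

Where does the transition state lie? The transition state comes at 48% of the stretch of the path in which the bonds change.

How high does it stand? The calculation gives a barrier in electronic energy above the minimum at the reactant end of the path at B3LYP-D3(BJ)/def2-SVP in the gas phase that comes to 8.7 kcal/mol. Beside it stands a barrier in electronic energy above the minimum at the reactant end of the path at ωB97M-V/def2-TZVP//B3LYP-D3(BJ)/def2-SVP in the gas phase that comes to 7.7 kcal/mol.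

How far has the bond change come at that saddle point? Judged by how far the bond change has come at the transition state, 32% (under 40% early, over 60% late), the transition state is early; the per cent of the stretch says where it lies on the way, which is another measure.

And where on the way is the new bond half changed? C7-C9 is half changed at 61% of the stretch of the path in which the bonds change.

Look once again at C7 and C9: 97% into the stretch of the path in which the bonds change, the electronic energy at B3LYP-D3(BJ)/def2-SVP in the gas phase stands at 10.1 kcal/mol below the minimum at the reactant end of the path; C7-C9 is 1.60 Å long (bond order 0.93). At 97% of that stretch the path is not yet at its end: the energy there lies 8.9 kcal/mol above the minimum at the product end of the path. The step as drawn has a reaction energy of -19.0 kcal/mol in electronic energy between the minima at the two ends of the path at B3LYP-D3(BJ)/def2-SVP in the gas phase.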